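`COc1cccc(-[c:7]2[n:1][n:5][n:9](C)[n:2]2)c1`

Start with what sits on the ring as drawn. The ring has five atoms: C7, N1, N5, N9 and N2. C7 carries the aryl group, whose methoxy group stands meta to the ring. N9 carries a methyl group, and N1, N5 and N2 carry no group at all. The reaction is `COc1cccc(-[c:7]2[n:1][n:5][n:9](C)[n:2]2)c1>>COc1cccc([C:7]#[N+:2][N-:9]C)c1.[N:1]#[N:5]`. As drawn, from left to right, this step is a loss of dinitrogen from a 2,5-disubstituted tetrazole to a nitrile imine. Two bonds break, C7-N1 and N9-N5, and N1 and N5 leave together as dinitrogen. On the other side of the drawing, C7 has a triple bond to N2, and N9 with its methyl group stays on N2.

From these structures alone, a forecaster worked out what to look for. The forecaster reasoned that losing the ring and leaving a high-energy dipole would make the step costly. The forecaster thought the meta methoxy group would do little for the barrier. The forecaster judged that so costly a step should have a late transition state. The forecaster expected N9-N5 to give way ahead of C7-N1. The forecaster argued that a nitrogen-nitrogen single bond should be the weaker bond, that the lone pair on N9 should help push N5 out, and that conjugation with the aryl ring should reinforce C7-N1. Both bonds would still go in a single event, through one transition state and with no intermediate in between.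

Now to the path itself. For the numbers, what follows is electronic energy at B3LYP-D3(BJ)/def2-SVP in the gas phase wherever nothing else is named, with each barrier counted from the minimum at the reactant end of the path. Also, bond orders are Wiberg bond orders in the IAO basis. The bonds to watch are C7-N1 and N9-N5, and 24% into the stretch of the path in which the bonds change, the electronic energy at B3LYP-D3(BJ)/def2-SVP in the gas phase stands at 28.5 kcal/mol above the minimum at the reactant end of the path; C7-N1 is 1.41 Å long (bond order 1.12), N9-N5 is 1.79 Å long (0.78).

Where does the transition state lie? The transition state comes at 56% of the stretch of the path in which the bonds change. As for its character, the blind forecast that the transition state would be late holds: the two breaking bonds have made 69% of their change in bond order at the transition state, on average: by that measure (under 40% early, over 60% late) it is late; where it lies on the way, in per cent of the stretch, is another measure.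

How high is that point? The calculation gives a barrier of 51.8 kcal/mol in electronic energy above the minimum at the reactant end of the path at ωB97M-V/def2-TZVP//B3LYP-D3(BJ)/def2-SVP in the gas phase. On the path itself the figure is a barrier of 44.1 kcal/mol in electronic energy above the minimum at the reactant end of the path at B3LYP-D3(BJ)/def2-SVP in the gas phase. The blind forecast of 39.0 kcal/mol for the barrier in electronic energy above the minimum at the reactant end of the path at B3LYP-D3(BJ)/def2-SVP in the gas phase came out 5.1 kcal/mol too low.

Do C7-N1 and N9-N5 change together or one after the other? The blind forecast that N9-N5 would change before C7-N1 along the path has the numbers leaning its way: they put N9-N5 ahead, though not by enough on every measure for a firm call. The forecast that the path would run in one stage holds: the path has a single stage.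

Then look once more at C7-N1 and N9-N5: 74% into the stretch of the path in which the bonds change, the electronic energy at B3LYP-D3(BJ)/def2-SVP in the gas phase stands at 39.9 kcal/mol above the minimum at the reactant end of the path; C7-N1 is 2.11 Å long (bond order 0.22), N9-N5 is 2.30 Å long (0.18).

The point at 74% of that stretch is not the path's end: its energy stands 14.3 kcal/mol above the minimum at the product end of the path. The step as a whole carries a 25.6 kcal/mol reaction energy in electronic energy between the minima at the two ends of the path at B3LYP-D3(BJ)/def2-SVP in the gas phase.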